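What becomes of these two molecules when they meet, and which atoms end up joined to which?

Start with the groups at the reacting atoms. In `Fc1ccc([C:1]#[N+:4][CH2-:3])cc1`, C1 carries a benzene ring with a fluorine para to it, and C3 is a methylene end with a formal negative charge, joined to N4, which has a formal positive charge. In `c1coc(C[C:5]#[CH:6])n1`, C6 is the alkyne end and carries one hydrogen, while C5 carries a methylene linker. The other end of that linker sits on an oxazole ring, at the ring carbon between the oxygen and the nitrogen.

The reaction as drawn is `Fc1ccc([C:1]#[N+:4][CH2-:3])cc1.c1coc(C[C:5]#[CH:6])n1>>Fc1ccc([C:1]2=[N:4][CH2:3][CH:6]=[C:5]2Cc2ncco2)cc1`.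

The step drawn here, read from left to right, is a 1,3-dipolar cycloaddition of a nitrile ylide to an alkyne.

The right side holds one molecule, `Fc1ccc([C:1]2=[N:4][CH2:3][CH:6]=[C:5]2Cc2ncco2)cc1`. It has two new bonds. C1-C5 forms between the carbon bearing the fluorinated ring and the alkyne carbon bearing the linker. C3-C6 forms between the methylene end and the alkyne end. No link between two atoms is gone outright. C5-C6 is a triple bond on the left and a double bond on the right, and the carbon-nitrogen triple bond of the ylide is likewise a double bond on the right. The atoms C1, N4, C3, C6 and C5 make up a five-membered ring containing one nitrogen. The formal charges on N4 and C3 are absent on the right, where both atoms are drawn neutral. The fluorinated ring on C1 and the linker on C5 stand on neighbouring ring atoms, and C3 and C6, which bear only hydrogen outside the ring, are neighbours too.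

All energies are electronic energies in the gas phase; each reaction energy is taken between the separate, relaxed molecules of the two sides; only the level of the energy changes: the geometries are those of B3LYP-D3(BJ)/def2-SVP. This step's reaction energy is -91.7 kcal/mol at M06-2X/def2-TZVP and -97.1 kcal/mol at ωB97M-V/def2-TZVP; that is a shift of -5.4 kcal/mol. Among the 296 steps counted for this class, shifts run from -5.7 kcal/mol to -4.2 kcal/mol in eight cases of ten, with a median of -4.8 kcal/mol; this step, one of those counted, lies inside that span. On a further step of the class, take 4.8 kcal/mol off the value at M06-2X/def2-TZVP, and the result estimates its reaction energy at ωB97M-V/def2-TZVP; the margin is 0.9 kcal/mol, that span's farthest reach from its median; that margin is on the change of level alone. On this step: -91.7 kcal/mol less 4.8 kcal/mol gives -96.5 kcal/mol, against -97.1 kcal/mol at ωB97M-V/def2-TZVP; the difference, 0.6 kcal/mol, is inside the margin.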